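Which groups sit on or next to the reacting atoms in `COC(=O)c1ccc([C:4]#[N+:3][CH-:2][C:5](C#N)=[CH2:9])cc1>>COC(=O)c1ccc([C:4]2=[N:3][CH:2]=[C:5](C#N)[CH2:9]2)cc1`?

The step drawn here, read from left to right, is a 1,5-electrocyclisation of a C-vinyl nitrile ylide.

What stands at C4? On the left, C4 bears a benzene ring, and that ring carries a methyl ester group at the position para to C4. A triple bond joins C4 to N3, and N3 carries the formal positive charge.

What stands along the rest of the chain? N3 is bonded to C2, which has one hydrogen and the formal negative charge. C2 is bonded to C5, and C5 bears the cyano group. A double bond joins C5 to C9, a methylene end with two hydrogens. The molecule on the left is an open chain of these five atoms, C4, N3, C2, C5 and C9, neutral overall, with its two formal charges on neighbouring atoms.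

What is the molecule on the right? It carries no formal charge, and those five atoms make up a five-membered ring of one nitrogen and four carbons.

Which bond is new? C4-C9 is the one new bond, and it closes the ring between the two ends of the chain.

Which bonds are gone? No bond breaks as drawn. C5-C9 drops to a single bond, and C2-C5 rises to a double bond. C4-N3 is triple on the left and double on the right.

Each reaction energy is taken between the reactant and the product, each at its lowest located minimum; the energies are electronic, in the gas phase; the two levels differ in how the energy is computed, not in the structures: the geometries are those of B3LYP-D3(BJ)/def2-SVP.

The reaction energy of this step is -49.8 kcal/mol at M06-2X/def2-TZVP, -54.4 kcal/mol at ωB97M-V/def2-TZVP; that is a shift of -4.6 kcal/mol.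

Within the class, over 145 counted steps, the same change of level shifts the reaction energy by -3.9 kcal/mol in the median, by -4.3 kcal/mol to -3.1 kcal/mol in eight of ten; this step, one of those counted, lies under that span.

On a further step of the class, take 3.9 kcal/mol off the value at M06-2X/def2-TZVP, and the result estimates that step's reaction energy at ωB97M-V/def2-TZVP, give or take 0.8 kcal/mol, that span's farthest reach from its median; such a margin covers the move from one level to the other and says nothing of the error left at the second.

On this step: -49.8 kcal/mol less 3.9 kcal/mol gives -53.7 kcal/mol, against -54.4 kcal/mol at ωB97M-V/def2-TZVP; the difference, 0.7 kcal/mol, is inside the margin; taken over unchanged, the value at M06-2X/def2-TZVP would lie 4.6 kcal/mol from the one at ωB97M-V/def2-TZVP; a step beyond the span's end nearer the median can still lie inside the margin, which is the span's longer side.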